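`C[Se:4]c1ccc(C#N)cc1.C[C@:3]1(C(F)(F)F)[O:8][O:9]1`

Se4 bears a methyl group and an aryl ring with a cyano group para to selenium. C3 sits in a three-membered ring with O8 and O9, and it also bears a methyl group and a trifluoromethyl group. The reaction as drawn is `C[Se:4]c1ccc(C#N)cc1.C[C@:3]1(C(F)(F)F)[O:8][O:9]1>>C[Se@:4](c1ccc(C#N)cc1)=[O:8].C[C:3](C(F)(F)F)=[O:9]`. The step drawn here, read from left to right, is an oxidation of a selenide to the selenoxide by a dioxirane. Read from the drawing, the Se4-O8 bond forms, the O8-O9 and O8-C3 bonds break, and O9-C3 rises to a double bond.

The forecaster reasoned that the lone pair on Se4 would attack O8 along the O8-O9 axis with no intermediate. It reasoned that selenium would be a soft, polarizable nucleophile. The forecaster expected the cyano group to raise the barrier somewhat. The forecaster argued that the trifluoromethyl group would weaken the O8-O9 bond and that O8 would become a better electrophile. The attack should stay easy with no solvent to support a somewhat polar transition state. For the overall energy, the forecaster reasoned that opening the three-membered ring would favour the products. It reasoned that the carbonyl bond of the ketone and the selenium-oxygen bond of the selenoxide would favour them too.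

How high is the saddle point? As a convention for what follows, unless the sentence names something else, read every energy as electronic energy at ωB97M-V/def2-TZVP on geometries from B3LYP-D3(BJ)/def2-SVP in the gas phase and every barrier as measured from the separated molecules. The calculation finds a 4.5 kcal/mol barrier at ωB97M-V/def2-TZVP//B3LYP-D3(BJ)/def2-SVP in the gas phase, in electronic energy, above the separated molecules. The blind forecast of 9.0 kcal/mol for the barrier in electronic energy above the separated molecules at ωB97M-V/def2-TZVP//B3LYP-D3(BJ)/def2-SVP in the gas phase turned out 4.5 kcal/mol too high.

The kind of energy is the next thing to vary, one term at a time. Zero-point energy brings a 4.4 kcal/mol barrier at ωB97M-V/def2-TZVP//B3LYP-D3(BJ)/def2-SVP in the gas phase, in electronic energy with zero-point energy, above the separated molecules. Enthalpy comes next, with a 4.6 kcal/mol barrier at ωB97M-V/def2-TZVP//B3LYP-D3(BJ)/def2-SVP in the gas phase, in enthalpy, above the separated molecules. The free energy of activation is the difference in free energy between the saddle point and the starting state, the quantity that enters the rate of the step. The plain harmonic treatment gives a 16.7 kcal/mol barrier at ωB97M-V/def2-TZVP//B3LYP-D3(BJ)/def2-SVP in the gas phase, in free energy (harmonic, 1 atm), above the separated molecules. The treatment of low modes leads to an 18.0 kcal/mol barrier at ωB97M-V/def2-TZVP//B3LYP-D3(BJ)/def2-SVP in the gas phase, in free energy (low modes after Grimme, 1 atm), above the separated molecules. Changing the standard state brings a 14.8 kcal/mol barrier at ωB97M-V/def2-TZVP//B3LYP-D3(BJ)/def2-SVP in the gas phase, in free energy (harmonic, 1 M), above the separated molecules. Its counterpart with the low modes treated is a 16.1 kcal/mol barrier at ωB97M-V/def2-TZVP//B3LYP-D3(BJ)/def2-SVP in the gas phase, in free energy (low modes after Grimme, 1 M), above the separated molecules.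

So far the count has started from the separated molecules. The complex that the two partners form is a second zero. The calculation reports a 10.3 kcal/mol barrier at ωB97M-V/def2-TZVP//B3LYP-D3(BJ)/def2-SVP in the gas phase, in electronic energy, above the complex of the two partners. Its free-energy counterpart is an 11.2 kcal/mol barrier at ωB97M-V/def2-TZVP//B3LYP-D3(BJ)/def2-SVP in the gas phase, in free energy (harmonic, 1 atm), above the complex of the two partners. Counted from the complex of the two partners the barrier in electronic energy at B3LYP-D3(BJ)/def2-SVP in the gas phase is 8.5 kcal/mol higher than counted from the separated molecules. The depth of the complex is no sharp number here: in a double-zeta basis close partners borrow each other's basis functions, and that lowers both the complex and the transition state by a few kcal/mol against the separated molecules.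

Where the step leads remains. The path ends with a reaction energy of -37.7 kcal/mol at ωB97M-V/def2-TZVP//B3LYP-D3(BJ)/def2-SVP in the gas phase, in electronic energy, between the minima at the two ends of the path. Those two minima also carry a reaction energy of -35.7 kcal/mol at B3LYP-D3(BJ)/def2-SVP in the gas phase, in electronic energy, between the minima at the two ends of the path. The step has a reaction energy of -34.9 kcal/mol at ωB97M-V/def2-TZVP//B3LYP-D3(BJ)/def2-SVP in the gas phase, in electronic energy, between the separate, relaxed molecules of the two sides. The blind forecast of -60.0 kcal/mol for the reaction energy in electronic energy between the separate, relaxed molecules of the two sides at ωB97M-V/def2-TZVP//B3LYP-D3(BJ)/def2-SVP in the gas phase turned out 25.1 kcal/mol too low.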